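Which groups sit on or next to the reacting atoms in `COC(OC)[C:9]#[N+:6][N-:8][C:2](C)=[O:3]>>COC(OC)[c:9]1[n:6][n:8][c:2](C)[o:3]1`? C9 carries a dimethoxymethyl group: a single carbon with two methoxy groups and one hydrogen. C2 carries a methyl group and a double bond to O3. N8 is bonded to C2, so C2, its methyl group and O3 make up an acetyl group on N8.

As drawn, from left to right, this step is a ring closure of an N-acyl nitrile imine to a 1,3,4-oxadiazole.

What joins these two ends in the reactant? An open chain of five atoms runs from C9 through N6 and N8 to C2 and O3. C9 has a triple bond to N6, N6 has a single bond to N8, and N8 has a single bond to C2. N6 bears a formal positive charge and N8 a formal negative charge. C9 and O3, the two ends of the chain, share no bond.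

Which bond is new? C9-O3 forms, and it is the only bond that does. It links the carbon bearing the dimethoxymethyl group to the oxygen of the acetyl group. No bond breaks in the step as drawn.

Which bonds change their order to make room for it? C2-O3 drops to a single bond. N8-C2 rises to a double bond. C9-N6 drops from a triple to a double bond. Both formal charges are gone from the drawn product.

What is new in the product? It is a neutral five-membered ring of one oxygen, two nitrogens and two carbons, with the dimethoxymethyl group on C9 and the methyl group on C2.

How high is the barrier to this ring closure, and how far does its value depend on the kind of energy?

In this class one molecule passes through the saddle point; level, geometries and harmonic frequencies: B3LYP-D3(BJ)/def2-SVP; an ideal gas, 298.15 K, 1 atm; barriers count from the reactant at its lowest located minimum. From electronic to Gibbs free energy a barrier adds three changes: zero-point energy, thermal enthalpy, and entropy times minus the temperature. The barrier goes from 7.1 kcal/mol in electronic energy to 8.0 kcal/mol in free energy: by +0.9 kcal/mol. The entropy term alone comes to +1.9 kcal/mol: a single molecule keeps its translation and nearly all its rotation on the way to the saddle point. Four in five of 97 counted reactions of the class show a correction from +0.4 kcal/mol to +1.4 kcal/mol, median +0.8 kcal/mol; here it lies inside that range. What to try on a further reaction of the class: add 0.8 kcal/mol, allow a margin of 0.6 kcal/mol; at least four cases in five stayed inside that. 7.1 kcal/mol plus 0.8 kcal/mol makes 7.9 kcal/mol; computed: 8.0 kcal/mol; the gap, 0.1 kcal/mol, lies inside the margin.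

How often such an estimate holds was counted on some computed cases of the class; for further cases it may hold less often.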